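Question: for the step `[H]/[N:2]=[CH:7]/OC(N)=O>>NC(=O)O[C-:7]=[NH2+:2]`, how high is the barrier, how long are the two changing bonds at the saddle point, and what does the transition state look like?

The forecaster could see the two drawn structures, the list of bonds that change, the level and the medium; it could see no energy, no length and no bond order. The drawn structures say this much. In the reactant `[H]/[N:2]=[CH:7]/OC(N)=O`, H7 sits on C7, and C7 is doubly bonded to N2 and singly bonded to the oxygen of a carbamate group. In the product `NC(=O)O[C-:7]=[NH2+:2]`, the former H7 sits on N2, which now carries two hydrogens and a formal positive charge, and C7 carries a formal negative charge. C7-H7 breaks and N2-H7 forms. The three reacting atoms, C7, N2 and H7, make up a ring of three at the transition state.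

The forecaster reasoned that the product would be a carbene-like centre supported by its nitrogen and oxygen neighbours. It thought that this support would leave the product still above the closed-shell reactant in energy. The forecaster pictured H7 bridging the two atoms at a narrow angle, with both partial bonds expected to be stretched. It reasoned that such a tight arrangement should put the barrier above the reaction energy by a margin. The forecaster held that the carbonyl of the carbamate would open no easier alternative. Because the product was thought to lie above the reactant, the forecaster expected a transition state like the product. In it H7 should stand closer to nitrogen than to carbon, and the bond to carbon should be stretched beyond the middle of its change.

Now the geometry from the calculation. The reactant has a C7-H7 distance of 1.10 Å in the reactant as the data set optimised it, and the product has an N2-H7 distance of 1.01 Å in the product as the data set optimised it. The saddle point shows N2-H7 at 1.29 Å and C7-H7 at 1.31 Å at the transition state.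

For the electronic side of the same picture, charges are IAO charges and bond orders are Wiberg bond orders in the IAO basis, at B3LYP-D3(BJ)/def2-SVP on the data set's geometries. At the saddle point the calculation gives a bond order of 0.43 for N2-H7 at the transition state and a bond order of 0.48 for C7-H7. On how far each has come: N2-H7 stands at 46% of its change in bond order, and C7-H7 stands at 48% of its change in bond order. The calculation also gives a synchronicity of 0.98 at the transition state. The migrating hydrogen carries 0.14 e on H7 in the reactant as the data set optimised it and 0.25 e on H7 at the transition state. Carbon carries 0.23 e on C7 in the reactant as the data set optimised it and 0.05 e on C7 at the transition state.

The question of height needs a convention: what follows is electronic energy at B97-D3/def2-mSVP in the gas phase wherever nothing else is named, with each barrier counted from the reactant as the data set optimised it. The energies at B97-D3/def2-mSVP are those of the data set of Grambow, Pattanaik and Green; the set checked that the motion of the imaginary mode fits the bonds that change and reports no path followed down from the saddle point; bond orders, charges and any energy named at B3LYP-D3(BJ)/def2-SVP are ours, on the data set's geometries. The calculation gives an 86.5 kcal/mol barrier in electronic energy at B97-D3/def2-mSVP in the gas phase (above the reactant as the data set optimised it). Between the two sides it gives a reaction energy of 30.1 kcal/mol in electronic energy at B97-D3/def2-mSVP in the gas phase (between the two sides as the data set optimised them). For the back reaction it gives a reverse barrier of 56.4 kcal/mol in electronic energy at B97-D3/def2-mSVP in the gas phase (above the product as the data set optimised it). A second functional on the same geometries gives an 87.4 kcal/mol barrier in electronic energy at B3LYP-D3(BJ)/def2-SVP//B97-D3/def2-mSVP in the gas phase (above the reactant as the data set optimised it).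

The verdicts follow, item by item. On the height: the blind forecast of 72.0 kcal/mol for the barrier in electronic energy at B97-D3/def2-mSVP in the gas phase (above the reactant as the data set optimised it) came out 14.5 kcal/mol too low. On the forming bond: the blind forecast of 1.28 Å for N2-H7 at the transition state came out 0.01 Å too short, which counts as a hit. On the breaking bond: the forecast of 1.38 Å for C7-H7 came out 0.07 Å too long, which counts as a hit. On the look of the saddle point: the blind forecast that the transition state would be late does not hold: the saddle point is central.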